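In the alkene `[CH2:8]=[CH:7]C(=O)NC`, C7 bears the carbonyl carbon of a methylamide group and C8 is a methylene end. In the peracid `C[C:3](=[O:1])[O:6][OH:2]`, O2 carries H2 and is bonded to O6. O6 is bonded to C3, and C3 also bears the carbonyl oxygen O1 and a methyl group. With its labels, the step as drawn is `CNC(=O)[CH:7]=[CH2:8].C[C:3](=[O:1])[O:6][OH:2]>>CNC(=O)[C@H:7]1[CH2:8][O:2]1.C[C:3]([OH:1])=[O:6]`. As drawn, from left to right, this step is an epoxidation of an alkene by a peracid (the Prilezhaev reaction).

The drawing requires that C8-O2, C7-O2 and H2-O1 form, and that O2-H2 and O2-O6 break. O6-C3 rises to a double bond, C3-O1 drops to a single bond, and C8-C7 drops to a single bond. O2 bridges C7 and C8 in `CNC(=O)[C@H:7]1[CH2:8][O:2]1`, and the former H2 stands on O1 in `CC(=O)O`.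

What might one foresee from these structures alone? From the structures one would expect the amide carbonyl to pull electron density out of the double bond. The forecaster reasoned that this should raise the barrier for attack by the electrophilic peracid oxygen by a moderate amount. The forecaster mistakenly judged that the terminal carbon C8 would be less depleted of electrons than C7; in fact a conjugated carbonyl draws π density mainly from the β carbon, here C8. On the forecaster's premise, the bond from C8 to O2 should change before H2 moves to O1, since that proton shift was expected to finish only as O2-O6 cleaves. The forecaster thought that a deactivated alkene would place the transition state centrally on the path. All of these bond changes were expected to fall in a single stage.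

Turning to the path, unless something else is named, an energy here is an electronic energy at B3LYP-D3(BJ)/def2-SVP in the gas phase, and a barrier is counted from the complex of the two partners. In the same way, by bond order is meant the Wiberg bond order in the IAO basis. Where on the path does the transition state lie? The transition state comes at 47% of the stretch of the path in which the bonds change. On its position, the blind forecast that the transition state would be central does not hold: judged by how far the bond changes have come, the transition state is early. The atoms to watch at this point are O2, C7, C8 and H2: at 47% of the stretch of the path in which the bonds change the electronic energy at B3LYP-D3(BJ)/def2-SVP in the gas phase is 23.2 kcal/mol above the complex of the two partners, with C8-O2 at 1.97 Å (bond order 0.38), C7-O2 at 2.10 Å (0.30), H2-O1 at 1.58 Å (0.17), O2-H2 at 1.02 Å (0.69), O2-O6 at 1.87 Å (0.49). The calculation gives a 23.2 kcal/mol barrier in electronic energy above the complex of the two partners at B3LYP-D3(BJ)/def2-SVP in the gas phase. Right beside it stands a 32.2 kcal/mol barrier in electronic energy above the complex of the two partners at ωB97M-V/def2-TZVP//B3LYP-D3(BJ)/def2-SVP in the gas phase. As for that height, the blind forecast of 18.0 kcal/mol for the barrier in electronic energy above the complex of the two partners at B3LYP-D3(BJ)/def2-SVP in the gas phase was 5.2 kcal/mol too low.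

Do C8-O2 and H2-O1 change together or one after the other? The blind forecast that C8-O2 would change before H2-O1 along the path holds: along the path H2-O1 lags behind C8-O2. C8-O2 is half changed at 54% of the stretch of the path in which the bonds change, and H2-O1 is half changed at 81% of that stretch. The blind forecast that the path would run in one stage holds: along the path the bonds change in one stage.

To follow H2 between O2 and O1, take this point: at 98% of the stretch of the path in which the bonds change the electronic energy at B3LYP-D3(BJ)/def2-SVP in the gas phase is 19.1 kcal/mol below the complex of the two partners, with C8-O2 at 1.53 Å (bond order 0.89), C7-O2 at 1.68 Å (0.81), H2-O1 at 1.01 Å (0.69), O2-H2 at 1.57 Å (0.16), O2-O6 at 2.27 Å (0.03). At 98% of that stretch the path is not yet at its end: the energy there lies 35.8 kcal/mol above the minimum at the product end of the path. The whole step has a -54.9 kcal/mol reaction energy in electronic energy between the minima at the two ends of the path at B3LYP-D3(BJ)/def2-SVP in the gas phase.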